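`C[C:8](=[O:4])[CH:3]=[C:10]=[O:7].FC(F)(F)[C:6]#[CH:1]>>C[c:8]1[o:4][cH:1][c:6](C(F)(F)F)[c:10](=[O:7])[cH:3]1`

`C[C:8](=[O:4])[CH:3]=[C:10]=[O:7].c1csc([C:6]#[CH:1])c1>>C[c:8]1[o:4][cH:1][c:6](-c2cccs2)[c:10](=[O:7])[cH:3]1`

The two reactions drawn here belong to one class: read from left to right, each is a [4+2] cycloaddition of an alpha-oxoketene with an alkyne to a 4H-pyran-4-one.

What stays the same in both reactions is the ketene partner and the way it joins the alkyne. That partner carries a methyl ketone, with C8 as its carbonyl carbon and O4 as its oxygen. C3, a carbon with one hydrogen, links C8 to the ketene carbon C10, which holds O7. Each alkyne is terminal: C1 carries the hydrogen and C6 carries the substituent. In the trifluoromethyl member and the 2-thienyl member alike, two bonds form, O4-C1 and C10-C6, and none breaks. Inside the ketene partner, C8-C3 rises to a double bond, while O4-C8 and C3-C10 each drop to a single bond. C1-C6 goes from a triple bond to a double bond. The one group that is changed sits directly on C6, an atom that gains a bond. In the trifluoromethyl member it is a carbon bearing three fluorines; in the 2-thienyl member it is a five-membered sulfur ring, joined through the ring carbon next to sulfur. Each product is a ring of six atoms, one of them oxygen, with a ketone carbonyl opposite that oxygen. In both products, the methyl group stands on C8 and the changed group on C6, beside the carbonyl carbon C10.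

The numbers compared are electronic energies in the gas phase; the geometries come from B3LYP-D3(BJ)/def2-SVP for both levels; both members' barriers are counted from the separated molecules; which barrier is the lower is said only for gaps over 1.0 kcal/mol.

At M06-2X/def2-TZVP, the trifluoromethyl member has a barrier of 22.7 kcal/mol and the 2-thienyl member one of 27.5 kcal/mol: the two lie 4.8 kcal/mol apart, and the trifluoromethyl member has the lower barrier.

At ωB97M-V/def2-TZVP the barrier is 21.4 kcal/mol for the trifluoromethyl member and 25.9 kcal/mol for the 2-thienyl member: the two lie 4.5 kcal/mol apart, and the trifluoromethyl member has the lower barrier.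

Between M06-2X/def2-TZVP and ωB97M-V/def2-TZVP the two barriers move by -1.3 kcal/mol (the trifluoromethyl member) and -1.6 kcal/mol (the 2-thienyl member); the gap between the two, counted as the 2-thienyl member's barrier less the trifluoromethyl member's, changes from +4.8 kcal/mol to +4.5 kcal/mol, by 0.3 kcal/mol.

For the 335 pairs counted in this class, which 231 reactions make up, by size, the median move is 0.9 kcal/mol for a barrier and 0.3 kcal/mol for a gap, and eight gaps of ten move by 0.5 kcal/mol or less; counted over the 232 pairs whose gap is called at M06-2X/def2-TZVP: the same order at ωB97M-V/def2-TZVP in 213, the other order in none, too close to call in 19; this pair is among those counted.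

When a further pair of the class is taken up, take the gap at M06-2X/def2-TZVP as the estimate of the gap at ωB97M-V/def2-TZVP, usually to within 0.5 kcal/mol; a single barrier is another matter: its median move, 0.9 kcal/mol, is at least twice the gap's, 0.3 kcal/mol; the 0.5 kcal/mol comes from the spread of the gaps' moves and says nothing of the error of either level.

This pair's gap moves by 0.3 kcal/mol, within the allowance of 0.5 kcal/mol; the pair's order holds: the trifluoromethyl member has the lower barrier at M06-2X/def2-TZVP and at ωB97M-V/def2-TZVP.

How often such an estimate holds was counted on some computed cases of the class; for further cases it may hold less often.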